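`C(=N\Nc1nc(-c2ccccc2)cs1)/c1ccccc1[CH:2]=[O:3].[FeH2:4]<-1<-2(<-[C-]#[O+])<-[NH:5](CC[P:1]1(C(C)C)C(C)C)CC[P:6]2(C(C)C)C(C)C`

The organic partner is an aromatic aldehyde in which C2 carries O3 and is bonded to a benzene ring, with a hydrazone arm on the neighbouring ring carbon that ends in a thiazole ring bearing a phenyl group. Its partner is an iron pincer complex, and the step reads: `C(=N\Nc1nc(-c2ccccc2)cs1)/c1ccccc1[CH:2]=[O:3].[FeH2:4]<-1<-2(<-[C-]#[O+])<-[NH:5](CC[P:1]1(C(C)C)C(C)C)CC[P:6]2(C(C)C)C(C)C>>[FeH+:4]<-1<-2(<-[C-]#[O+])<-[NH:5](CC[P:1]1(C(C)C)C(C)C)CC[P:6]2(C(C)C)C(C)C.C(=N\Nc1nc(-c2ccccc2)cs1)/c1ccccc1[CH2:2][O-:3]`. What happens here is the shift of a hydride from a pincer complex of iron to a carbonyl group, as far as the ion pair. As the drawing has it, C2-H4a forms while Fe4-H4a breaks. The ligands on Fe4 at the start include carbon monoxide and an amine pincer with two diisopropylphosphino arms. Ethylene bridges join N5 to P1 and to P6, H4b and H4a are also bonded to Fe4, and H5 is bonded to N5. At the start the two molecules make up a single complex. The origin of both geometries and energies is OrbMol v2, a neural network potential. All three points were computed with paired spins, as a singlet.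

The forecaster saw the drawing, the kind of step, the method and a note on the starting form, but no number. The forecaster took the iron centre for an electron-rich, low-spin neutral species and placed H4b and H4a opposite each other, which made H4a unusually hydridic. The phosphine arms added electron density, the carbon monoxide withdrew only modestly, and the remaining hydride seemed able to support the cationic iron left behind. The forecaster judged C2 moderately electrophilic, with the hydrazone arm adding a little twist and bulk. It reasoned that H5 on N5 was decisive in the gas phase, as its hydrogen bond to O3 strengthened while charge built on oxygen and paired the developing alkoxide with the cation, leaving the step only moderately uphill. Counted from an associated start that was itself held by a weak hydrogen bond, the barrier was judged low. With a strongly activated hydride and a step near thermoneutral, the saddle point was placed fairly early to central, with C2-H4a still long and Fe4-H4a stretched only modestly.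

OrbMol v2 imitates ωB97M-V/def2-TZVPD, and a small network trained at that level on like steps corrected its electronic energies. Zero-point energy is not part of the electronic energies, and a hydrogen moves in this step. The measure is gas-phase electronic energy, from the starting form. The step has a 5.5 kcal/mol barrier. The start is one located arrangement of the partners, in one conformer, which need not be the lowest. On the barrier the forecaster gave 10.0 kcal/mol, which is 4.5 kcal/mol too high. End minus start is 0.3 kcal/mol, too little to call one the lower. At the saddle point C2-H4a is 1.64 Å. For C2-H4a in the transition state the forecast stood at 1.72 Å, 0.08 Å too long. Fe4-H4a is 1.66 Å at the saddle. For Fe4-H4a at the transition state the guess, 1.66 Å, equals what was computed. O3···H5 is 1.83 Å in the transition structure, and N5-H5 reads 1.03 Å in the transition state. O3-C2 stands at 1.25 Å at the transition state. Fe4-N5 is 2.07 Å in the transition state, and Fe4-P1 stands at 2.21 Å in the transition state. Fe4-P6 is 2.22 Å in the transition state, and Fe4-H4b reads 1.54 Å in the transition state. The drawing closes with a cationic iron complex and an alkoxide at O3. The step ends at an ion pair, in which O3 is held by H5 on N5. Though it is not drawn, at the end H4a is still held by Fe4 as well. No bond lengths are given for the start and the end, as too few were checked. The other steps of the cycle were not computed.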